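`C=C/[CH:2]=[C:8](c1ccc(C#N)cc1)\[CH:6]=[CH:4]/[CH3:7]`

A para-cyanophenyl ring stands on C8, a vinyl group stands on C2, and the chain ends in the methyl carbon C7, which carries H7, in the reaction `C=C/[CH:2]=[C:8](c1ccc(C#N)cc1)\[CH:6]=[CH:4]/[CH3:7]>>C=C[CH2:2]/[C:8](c1ccc(C#N)cc1)=[CH:6]\[CH:4]=[CH2:7]`. As drawn, from left to right, this step is a [1,5]-sigmatropic hydrogen shift.

The reactant is an open-chain triene whose three carbon-carbon double bonds, the vinyl double bond, C2-C8 and C4-C6, alternate with single bonds. The reacting carbons form one chain, running C7, C4, C6, C8, C2. As drawn, C7 and C8 stand cis across the C4-C6 double bond. C8 bears no hydrogen: its three neighbours are the aryl ring, C2 and C6. C6 and C4 each bear one hydrogen. C2 bears one hydrogen and the vinyl group. C7 bears three hydrogens, H7 among them. Neither side carries a formal charge, and both have the same molecular formula.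

The H7-C7 bond breaks and the H7-C2 bond forms. C7-C4 rises to a double bond, and C6-C8 rises to a double bond. C4-C6 drops to a single bond, and C8-C2 drops to a single bond. No bond within the vinyl group or the cyanophenyl group changes as drawn.

New in the product are a methylene end at C7, a diene running C7, C4, C6, C8 with the aryl ring on C8, and a methylene carbon at C2, which bears the former H7 and a second hydrogen and stands between the vinyl group and C8.

Gas phase, electronic energies, barriers from the reactant at its lowest located minimum; the geometries come from B3LYP-D3(BJ)/def2-SVP. The barrier of this step: 39.1 kcal/mol at B3LYP/def2-SVP; 37.7 kcal/mol at B3LYP-D3(BJ)/def2-SVP; the move, -1.4 kcal/mol. Eight of ten of the 502 steps of its class computed alike show a move between -2.9 kcal/mol and +0.6 kcal/mol, with a median of -1.2 kcal/mol: this step lies inside that span. The barrier at B3LYP/def2-SVP with the class's median added came within 1.8 kcal/mol of the barrier at B3LYP-D3(BJ)/def2-SVP in eight of ten or more of these steps: allow for as much on a next step of the class. Held against this step: the sum, 37.9 kcal/mol, lies 0.2 kcal/mol from the barrier at B3LYP-D3(BJ)/def2-SVP, 37.7 kcal/mol: inside the allowance.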